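In `[BH3-:8][NH3+:3].FC(F)C[CH:2]=[O:4]>>[BH2:8][NH2:3].FC(F)C[CH2:2][OH:4]`, the bonds to be made are H3-O4 and H8-C2, and the bonds to be broken are H3-N3 and B8-H8. The step drawn here, read from left to right, is a transfer of two hydrogens from an amine borane to a carbonyl group. The amine borane is ammonia borane, `[BH3-:8][NH3+:3]`. In it, B8 carries three hydrogens, H8 among them, and a formal negative charge. N3 carries three hydrogens, H3 among them, and a formal positive charge. A single bond, B8-N3, joins these two atoms, and the molecule as a whole is neutral. The carbonyl group belongs to an aldehyde, `[O:4]=[CH:2]CC(F)F`. Its carbon, C2, bears one hydrogen and a methylene group and is double-bonded to O4, which bears no hydrogen. The methylene group leads on to a terminal carbon with two fluorine atoms and one hydrogen; no bond of that carbon or of the methylene group is among those that change. H8 passes from boron to carbon, and H3 passes from nitrogen to oxygen. The two hydrogens therefore leave neighbouring atoms of one molecule and arrive at neighbouring atoms of the other, and no other atom passes between the partners. C2-O4 drops to a single bond. The products are the alcohol `[OH:4][CH2:2]CC(F)F` and aminoborane, `[BH2:8][NH2:3]`. In the alcohol, C2 now bears two hydrogens, the former H8 being the new one, and O4 is a hydroxyl oxygen bearing the former H3. In aminoborane, B8 and N3 remain joined to each other, each bears two hydrogens, and neither carries a formal charge as drawn. The geometries come from B3LYP-D3(BJ)/def2-SVP; the barriers, electronic energies in the gas phase, count from the complex of the two partners. Counted from the separated molecules this step's barrier at B3LYP-D3(BJ)/def2-SVP is negative, -2.5 kcal/mol: the two first bind to a complex 12.0 kcal/mol below them, and the saddle point still lies below where they started; so the barriers here count from that complex. Keep basis-set superposition in mind: with a double-zeta basis, partners that sit close use each other's basis functions, so the complex and the saddle point both come out a few kcal/mol too low relative to the separated molecules. This step's barrier is 9.5 kcal/mol at B3LYP-D3(BJ)/def2-SVP and 13.0 kcal/mol at ωB97M-V/def2-TZVP: it moves by +3.5 kcal/mol. Of its class 155 steps are computed alike: for them that move has a median of +3.4 kcal/mol, and eight of ten lie between +2.4 kcal/mol and +4.3 kcal/mol: this step lies inside that span. A next step of this class computed alike: its barrier at B3LYP-D3(BJ)/def2-SVP plus the class's median, give or take 1.0 kcal/mol, is what to expect at ωB97M-V/def2-TZVP: it held in eight of ten or more of these steps. For this step the sum is 12.9 kcal/mol and the barrier at ωB97M-V/def2-TZVP 13.0 kcal/mol: 0.1 kcal/mol apart, within the allowance; taken as it is, the barrier at B3LYP-D3(BJ)/def2-SVP misses that at ωB97M-V/def2-TZVP by 3.5 kcal/mol; this step is one of the 155 steps counted.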